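When I find several numbers for one saddle point, which of them is "the barrier" of this step?

Your numbers can all be correct, so let us begin with the drawing and come to them afterwards: `CC(=O)/[CH:3]=[N+:1](/C)[O-:2].C[C:4](C)=[N:6]C(F)(F)F>>CC(=O)[C@H:3]1[N:1](C)[O:2][C:4](C)(C)[N:6]1C(F)(F)F`. On the left, C3 carries a hydrogen and a carbonyl group. N1 carries a methyl group and the formal positive charge, and O2 carries the formal negative charge. In the partner, C4 carries two methyl groups and N6 carries the trifluoromethyl group. On the right, C3-N6 and O2-C4 form, and C3, N1, O2, C4 and N6 close a ring of five atoms. C3-N1 drops to a single bond, and so does N6-C4.

The step drawn here, read from left to right, is a 1,3-dipolar cycloaddition of a nitrone to an imine.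

The transition state in question is the exo one, with the carbonyl group on C3 turned s-cis to the reacting C3-N1 double bond. Three things are open. Where does the count start? What happens to the number when the method changes and the structures stay as they are? What does the medium do to it?

Unless something else is named, barriers are counted from the separated molecules and given in electronic energy, in the gas phase, at ωB97M-V/def2-TZVP//B3LYP-D3(BJ)/def2-SVP. On that footing the step has a barrier that comes to 17.1 kcal/mol in electronic energy above the separated molecules at ωB97M-V/def2-TZVP//B3LYP-D3(BJ)/def2-SVP in the gas phase.

Now the starting point. The two partners also form a complex, a minimum at the reactant end of the path, and the count can run from there. This second starting point gives a barrier that comes to 24.6 kcal/mol in electronic energy above the complex of the two partners at ωB97M-V/def2-TZVP//B3LYP-D3(BJ)/def2-SVP in the gas phase. The two zeros can also be compared at the level of the geometries themselves. Counted from the complex of the two partners the barrier in electronic energy at B3LYP-D3(BJ)/def2-SVP in the gas phase is 11.3 kcal/mol higher than counted from the separated molecules. Keep basis-set superposition in mind: with a double-zeta basis, partners that sit close use each other's basis functions, so the complex and the saddle point both come out a few kcal/mol too low relative to the separated molecules.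

Next comes the level of theory. Hold the structures still and change the method. With the saddle point and the minima on both sides kept as optimised at B3LYP-D3(BJ)/def2-SVP, the barrier in electronic energy above the separated molecules in the gas phase comes to 12.9 kcal/mol at B3LYP-D3(BJ)/def2-SVP, 21.0 kcal/mol at B3LYP-D3(BJ)/def2-TZVP, 18.5 kcal/mol at M06-2X/def2-TZVP and 17.1 kcal/mol at ωB97M-V/def2-TZVP. Set against the first of these values, from B3LYP-D3(BJ)/def2-SVP to B3LYP-D3(BJ)/def2-TZVP//B3LYP-D3(BJ)/def2-SVP the barrier, counted from the separated molecules, rises by 8.1 kcal/mol; both barriers are in electronic energy in the gas phase. In the same way, from B3LYP-D3(BJ)/def2-SVP to M06-2X/def2-TZVP//B3LYP-D3(BJ)/def2-SVP the barrier, counted from the separated molecules, rises by 5.6 kcal/mol; both barriers are in electronic energy in the gas phase.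

Last comes the medium, tried with two continuum models for each of two solvents. Take the first solvent. At B3LYP-D3(BJ)/def2-SVP, in electronic energy, a conductor-like polarizable continuum model of acetonitrile in place of the gas phase raises the barrier, counted from the separated molecules, by 2.5 kcal/mol. At B3LYP-D3(BJ)/def2-SVP, in electronic energy, the SMD (solvation model based on density) continuum model of acetonitrile in place of the gas phase raises the barrier, counted from the separated molecules, by 2.0 kcal/mol. Now take the second solvent. At B3LYP-D3(BJ)/def2-SVP, in electronic energy, a conductor-like polarizable continuum model of toluene in place of the gas phase raises the barrier, counted from the separated molecules, by 1.4 kcal/mol. At B3LYP-D3(BJ)/def2-SVP, in electronic energy, the SMD (solvation model based on density) continuum model of toluene in place of the gas phase raises the barrier, counted from the separated molecules, by 1.8 kcal/mol.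

Where does the step lead? The step has a reaction energy of -8.5 kcal/mol in electronic energy between the minima at the two ends of the path at B3LYP-D3(BJ)/def2-SVP in the gas phase. The path ends with a reaction energy of -15.4 kcal/mol in electronic energy between the minima at the two ends of the path at ωB97M-V/def2-TZVP//B3LYP-D3(BJ)/def2-SVP in the gas phase.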